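Bonds to make and break in `O=[c:6]1[o:3][n:2][c:8]([CH2:1]C2CCCC2)[o:7]1>>O=[C:6]=[O:3].C1CCC([CH2:1][N:2]=[C:8]=[O:7])C1`: C1-N2 forms and C1-C8 breaks, which moves the methylene carbon C1 from C8 onto N2, and the ring opens where N2-O3 and C6-O7 break. Note to self: one molecule goes in, two come out, and no atom carries a formal charge on either side. The reactant is a five-membered ring of two carbons, C6 and C8, and three heteroatoms, O3, N2 and O7. C6 sits between the two ring oxygens, O3 and O7, and carries a third oxygen outside the ring as a carbonyl group. C8 sits between N2 and O7, is drawn with a double bond to N2, and carries C1. C1 is a methylene group joined to a cyclopentane ring that has no other substituent. N2 and O3 carry no substituents. One product is carbon dioxide, built from C6, O3 and the carbonyl oxygen, and O3-C6 rises to a double bond. In the other product, N2 now bears C1, and C8 bears just N2 and O7, with C8-O7 rising to a double bond.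

We have computed 49 reactions of this reaction's class ourselves and counted them into a card (a summary in numbers, counted over reactions of one class); as drawn, each of them is a loss of carbon dioxide from a dioxazolone to an isocyanate (the Lossen type); all of them start from a 1,4,2-dioxazol-5-one whose position 3 is bound to a CH2 group. A barrier counts from the minimum at the reactant end of the path; all energies are electronic, at ωB97M-V/def2-TZVP//B3LYP-D3(BJ)/def2-SVP in the gas phase. 41.9 kcal/mol is the card's median barrier, and 41.4 kcal/mol to 42.7 kcal/mol holds eight of ten of its barriers. Estimating each member by the median of all the others gives a mean absolute error of 0.4 kcal/mol, and 100% of the members come out within two kcal/mol. Without this reaction in the count the card's median, its estimate, is 41.9 kcal/mol. This reaction's barrier from the calculation itself is 42.1 kcal/mol. That lies inside the span of the card's middle eight tenths. The estimate came out 0.2 kcal/mol too low, a miss smaller than the card's mean error of 0.4 kcal/mol. At the saddle point, in eight of ten of the card's reactions C1-N2 measures between 2.20 Å and 2.24 Å; the card's estimate is 2.21 Å, the calculated length 2.21 Å; in eight of ten of the card's reactions C1-C8 measures between 1.56 Å and 1.58 Å; the card's estimate is 1.57 Å, the calculated length 1.57 Å; in eight of ten of the card's reactions N2-O3 measures between 1.91 Å and 1.94 Å; the card's estimate is 1.93 Å, the calculated length 1.94 Å; in eight of ten of the card's reactions C6-O7 measures between 2.15 Å and 2.24 Å; the card's estimate is 2.19 Å, the calculated length 2.18 Å.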